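`CS(=O)(=O)[N:8]=[N+:7]=[N-:4].COB(OC)[C:2]#[CH:5]`

The bonds to make are N8-C2 and N4-C5, and the step that needs them is `CS(=O)(=O)[N:8]=[N+:7]=[N-:4].COB(OC)[C:2]#[CH:5]>>COB(OC)[c:2]1[n:8](S(C)(=O)=O)[n:7][n:4][cH:5]1`. N8 is the azide nitrogen that carries the methanesulfonyl group, N4 is the terminal nitrogen of the azide, C2 is the alkyne carbon that carries the boron with its two methoxy groups, and C5 is the alkyne carbon with the hydrogen. Nothing has to break outright. C2-C5 is drawn as a triple bond on the left and as a ring bond on the right, and N7-N4 ends up inside the ring as well. The product holds a five-membered ring of three nitrogens and two carbons.

Before I plan anything around this step, I want one figure: how high is the climb to its saddle point? And when somebody quotes "the barrier", which number do they mean, and how far apart do the honest choices stand?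

The step drawn here, read from left to right, is a 1,3-dipolar cycloaddition of an azide to an alkyne.

All the numbers below belong to one saddle point: the structures stay put while the accounting changes. To start with the bare figure, energies are given in electronic energy at ωB97M-V/def2-TZVP//B3LYP-D3(BJ)/def2-SVP in the gas phase and a barrier is counted from the separated molecules, unless something else is named. On that footing the calculation puts the saddle point at a 15.6 kcal/mol barrier above the separated molecules, in electronic energy at ωB97M-V/def2-TZVP//B3LYP-D3(BJ)/def2-SVP in the gas phase.

Zero-point energy is the energy of vibration that a molecule still holds in its lowest vibrational state. With that term included, the step has a 16.6 kcal/mol barrier above the separated molecules, in electronic energy with zero-point energy at ωB97M-V/def2-TZVP//B3LYP-D3(BJ)/def2-SVP in the gas phase. The barrier, counted from the separated molecules, moves by 1.0 kcal/mol when electronic energy with zero-point energy takes the place of electronic energy at B3LYP-D3(BJ)/def2-SVP in the gas phase: the two values count as about the same.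

Enthalpy is the next entry, and here the step shows a 16.0 kcal/mol barrier above the separated molecules, in enthalpy at ωB97M-V/def2-TZVP//B3LYP-D3(BJ)/def2-SVP in the gas phase. The barrier, counted from the separated molecules, moves by 0.4 kcal/mol when enthalpy takes the place of electronic energy at B3LYP-D3(BJ)/def2-SVP in the gas phase: the two values count as about the same.

Now for free energy, the number many of us reach for, where the step has a 30.9 kcal/mol barrier above the separated molecules, in free energy (harmonic, 1 atm) at ωB97M-V/def2-TZVP//B3LYP-D3(BJ)/def2-SVP in the gas phase. The barrier, counted from the separated molecules, rises by 15.3 kcal/mol when free energy (harmonic, 1 atm) takes the place of electronic energy at B3LYP-D3(BJ)/def2-SVP in the gas phase.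

The low modes can be handled another way, and that version of the count comes out as a 31.1 kcal/mol barrier above the separated molecules, in free energy (low modes after Grimme, 1 atm) at ωB97M-V/def2-TZVP//B3LYP-D3(BJ)/def2-SVP in the gas phase.

The standard state is the last choice on the list. Taken with harmonic modes, it brings a 29.0 kcal/mol barrier above the separated molecules, in free energy (harmonic, 1 M) at ωB97M-V/def2-TZVP//B3LYP-D3(BJ)/def2-SVP in the gas phase. Taken with the other low-mode treatment, it brings a 29.2 kcal/mol barrier above the separated molecules, in free energy (low modes after Grimme, 1 M) at ωB97M-V/def2-TZVP//B3LYP-D3(BJ)/def2-SVP in the gas phase.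

And where does the step lead, once the ring is closed?

The path shows a reaction energy that comes to -54.8 kcal/mol between the minima at the two ends of the path, in electronic energy at B3LYP-D3(BJ)/def2-SVP in the gas phase.

The step ends with a reaction energy that comes to -55.4 kcal/mol between the minima at the two ends of the path, in electronic energy at ωB97M-V/def2-TZVP//B3LYP-D3(BJ)/def2-SVP in the gas phase.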